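`CC(=O)[C:4]([CH:2]=[CH2:8])=[CH2:6].N#Cc1cccc([CH:1]=[O:9])c1`

Swap the 3-cyanophenyl group on C1 for a 2-chlorophenyl group: what happens to the barrier of this ring closure, and what happens at the transition state?

Let us put the first member on the board: `CC(=O)[C:4]([CH:2]=[CH2:8])=[CH2:6].N#Cc1cccc([CH:1]=[O:9])c1>>CC(=O)[C:4]1=[CH:2][CH2:8][C@H:1](c2cccc(C#N)c2)[O:9][CH2:6]1`. The diene `[CH2:8]=[CH:2][C:4](=[CH2:6])C(C)=O` meets the aldehyde `N#Cc1cccc([CH:1]=[O:9])c1`. Two bonds form in this step, C8-C1 and C6-O9. C1-O9 drops to a single bond, C8-C2 and C4-C6 each drop to a single bond, and C2-C4 rises to a double bond. That gives `CC(=O)[C:4]1=[CH:2][CH2:8][C@H:1](c2cccc(C#N)c2)[O:9][CH2:6]1`, with a six-membered ring running through C4, C2, C8, C1, O9 and C6, and the acetyl group stays on C4.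

The second member is `CC(=O)[C:4]([CH:2]=[CH2:8])=[CH2:6].Clc1ccccc1[CH:1]=[O:9]>>CC(=O)[C:4]1=[CH:2][CH2:8][C@@H:1](c2ccccc2Cl)[O:9][CH2:6]1`, with the aldehyde `O=Cc1ccccc1Cl` in place of the first one and `CC(=O)C1=CC[C@@H](c2ccccc2Cl)OC1` as the product. The diene is untouched.

Where does the change sit? The aryl ring hangs on C1, and C1 is an atom that gains a bond: C8-C1 forms right there. O9 is bonded to C1, and it gains a bond as well, in C6-O9. In one member the cyano group stands two ring carbons along from the carbon attached to C1; in the other the chlorine stands on the ring carbon directly adjacent to it.

Three things are open. Does the barrier move, and which way? Does C8-C1, at the carbon that carries the group, look different at the transition state? And C6-O9, at the oxygen of that same carbonyl?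

We need energies now. Unless the sentence names something else, read every energy as electronic energy at ωB97M-V/def2-TZVP on geometries from B3LYP-D3(BJ)/def2-SVP in the gas phase and every barrier as measured from the separated molecules. From the calculation, going from the 2-chlorophenyl member to the 3-cyanophenyl member raises the barrier in electronic energy above the separated molecules at ωB97M-V/def2-TZVP//B3LYP-D3(BJ)/def2-SVP in the gas phase by 1.1 kcal/mol, from 17.3 kcal/mol to 18.4 kcal/mol.

Now each transition state. For what follows, the bond orders are of Wiberg's kind, in the IAO basis, at B3LYP-D3(BJ)/def2-SVP. In both members the reacting atoms form a ring of six atoms, and the shape is endo. We take C8-C1 at the substituted carbon, then C6-O9, then how evenly the two forming bonds come on. Set side by side, the two members are about the same in the C8-C1 distance, the C6-O9 distance, the mean share of their change in bond order that the two forming bonds have made and the synchronicity, all at the transition state. Looking at one member on its own, at the transition state of the 3-cyanophenyl member, C6-O9 and C8-C1 are about equally far along. Placing the saddle point along the whole path, the transition state is central in both members.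

Where does the step end? In the calculation, the reaction energy in electronic energy between the separate, relaxed molecules of the two sides at ωB97M-V/def2-TZVP//B3LYP-D3(BJ)/def2-SVP in the gas phase for the 2-chlorophenyl member, -31.9 kcal/mol, is lower than that for the 3-cyanophenyl member, -30.6 kcal/mol.

How far does the effect hang on the level of the energies? The 2-chlorophenyl member shows an 11.9 kcal/mol barrier in electronic energy above the separated molecules at B3LYP-D3(BJ)/def2-SVP in the gas phase for the 2-chlorophenyl member. The 3-cyanophenyl member shows a 12.9 kcal/mol barrier in electronic energy above the separated molecules at B3LYP-D3(BJ)/def2-SVP in the gas phase for the 3-cyanophenyl member.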